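Start with what is drawn around the reacting atoms: `c1(CCCc2cccs2)[c:7]c(OC[CH:4]=[CH2:5])c(cc1)CN1CCCCC1>>c1ccc(CCCc2[c:7]3c(OC[C@@H:4]3[CH2:5])c(CN3CCCCC3)cc2)s1`. C7 is a ring carbon of the benzene ring, it carries no hydrogen, and the unpaired electron sits on it. One neighbour of C7 bears the three-carbon chain to the thiophene ring. The other neighbour bears the ether oxygen, and a methylene links that oxygen to C4, the inner carbon of the double bond to C5. The piperidinylmethyl group stands on the next ring carbon round. Which bonds change? C4-C7 forms, and C5-C4 drops to a single bond, which leaves the unpaired electron on C5 in the product. The step is an attack of an aryl radical on an allyl group that makes a five-membered ring.

What would you expect from these structures? The forecaster reasoned that the aryl radical should be very reactive, since its unpaired electron would sit in an in-plane orbital. It argued that the new sigma bond would be much stronger than the pi bond lost, so the transition state should be early. It expected the forming bond to be long at that transition state and a little compressed by the short tether. The forecaster expected an electronic barrier plus an entropic penalty for freezing the rotations of the allyl arm.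

So what does the optimised structure look like? For the new bond you find a C4-C7 length of 2.36 Å at the transition state, and then C4-C7 measuring 1.52 Å at the product end of the path. The blind guess of 2.30 Å for C4-C7 in the transition state is 0.06 Å shorter than the calculated value. For the old double bond, compare C5-C4 measuring 1.32 Å at the start of the path, C5-C4 measuring 1.34 Å in the transition structure and C5-C4 measuring 1.48 Å at the path's end.

Now, how high is the climb? For the energies, barriers count from the minimum at the start of the path, as gas-phase free energy (Grimme's treatment of low modes, 1 atm and 298 K). OrbMol v2 (a neural network potential) provided energies and geometries. You get a barrier that comes to 2.3 kcal/mol. The blind forecast of 6.5 kcal/mol for the barrier lies 4.2 kcal/mol over the calculated value. And the balance of the whole step? The calculation puts it at a reaction energy of -33.9 kcal/mol from the first minimum to the last. The path was followed from one starting conformer. The potential was trained to match ωB97M-V with def2-TZVPD.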